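`C[N+:3](=[CH2:6])[N-:1]C(=O)C(F)(F)F.Br[C:2]#[CH:8]`

Take the bonds C6-C2 and N1-C8 in `C[N+:3](=[CH2:6])[N-:1]C(=O)C(F)(F)F.Br[C:2]#[CH:8]>>C[N:3]1[CH2:6][C:2](Br)=[CH:8][N:1]1C(=O)C(F)(F)F`: neither stands on the left of the arrow, and both stand on the right. What else has to change? C6-N3 drops to a single bond, and C2-C8 drops to a double bond. So you have two bonds that form, two that lose one bond order each, and none that breaks outright.

What are you looking at on the left? One molecule, `C[N+:3](=[CH2:6])[N-:1]C(=O)C(F)(F)F`, has a run of three heavy atoms, C6, N3 and N1, with a formal plus charge on N3 and a formal minus charge on N1. The other, `Br[C:2]#[CH:8]`, is bromoacetylene, with a triple bond between C2 and C8.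

As drawn, from left to right, this step is a 1,3-dipolar cycloaddition of an azomethine imine to an alkyne.

Now go round the reacting atoms one at a time, because this is where the step gets its particular character. What sits on the three atoms of the first molecule? C6 is a methylene end with two hydrogens, doubly bonded to N3. N3 carries a methyl group, and that group stays on it from left to right. N1 carries a carbonyl carbon, and a trifluoromethyl group stands right next to that carbonyl. And on the alkyne? C2 carries the bromine, and C8 carries a hydrogen.

Which end meets which? The methylene carbon C6 joins the bromine-bearing C2, and N1 joins the hydrogen-bearing C8, in the same step.

What do you get on the right? The product is `C[N:3]1[CH2:6][C:2](Br)=[CH:8][N:1]1C(=O)C(F)(F)F`. Follow it round and you find a five-membered ring with two neighbouring nitrogens and one carbon-carbon double bond. Both formal charges are gone from the drawing. N3 now has three single bonds, to its methyl group, to C6 and to N1. The bromine still sits on C2, now a ring carbon of the double bond, and the carbonyl group with its trifluoromethyl group still sits on N1.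

A bond's progress is the share made of its change in Wiberg bond order from end to end of the path; the energies, electronic, in the gas phase, at B3LYP-D3(BJ)/def2-SVP, count from the complex of the two partners. This step's barrier is 10.1 kcal/mol and its reaction energy -61.6 kcal/mol. The saddle point has C6-C2 at 2.23 Å (bond order 0.29) and N1-C8 at 2.34 Å (bond order 0.23). The 57 steps of its class, computed alike, have a median of 24% for how far the two forming bonds have come at the saddle point, and eight of ten lie between 23% and 26%; here it is 25% on the mean: this step lies at the upper edge of that span, within a point of its end. Up to a reaction energy of -58.7 kcal/mol, their median, these steps make up the more downhill half, with saddle points at a median of 24%; the other half at 25%: within a point of each other: in this class the two halves do not part; this step is of the more downhill half. Three classes computed alike, in the order of their median reaction energies, each with that median and with the median of how far the bonds have come at its saddle points: this step's own class, 57 steps: -58.7 kcal/mol, 24%; 195 steps of the kind a rearrangement of an isocyanide to a nitrile: -19.3 kcal/mol, 61%; 210 steps of the kind a Diels-Alder reaction of an azine with an alkene: -7.0 kcal/mol, 42%. In this step's class the bonds have come within 2 points of the class's median in eight of ten or more of the steps: so much to allow for on a next step of the class. At the more reliable ωB97M-V/def2-TZVP the median reaction energy for the Diels-Alder reaction of an azine with an alkene would be about -13 kcal/mol in place of -7.0 kcal/mol.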